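Bonds to make and break, read off `C/[N:9]=[CH:6]/[CH:3]=[C:8](/c1ccc(Cl)cc1)[O:4][C:5](C)=O>>C[N:9](/[CH:6]=[CH:3]\[C:8](c1ccc(Cl)cc1)=[O:4])[C:5](C)=O`: N9-C5 forms and O4-C5 breaks. Everything else is a change of bond order along one chain. Note to self: the chain runs O4, C8, C3, C6, N9, five atoms, and C5 hangs on O4 at the start and on N9 at the end.

Start structure, atom by atom. N9 is an imine nitrogen that carries a methyl group and is double-bonded to C6. C6 is singly bonded to C3, and C3 is double-bonded to C8. C8 bears the chlorophenyl group and O4, and O4 carries the acetyl group, whose carbonyl carbon is C5. So this is an enol ester with an imine at the other end of the chain.

End structure. N9 is an amide nitrogen with three carbon neighbours: the methyl carbon, C6 and C5. O4 is a ketone oxygen double-bonded to C8, and C6-C3 is the carbon-carbon double bond of the chain. The chain holds two double bonds on each side of the arrow, each one position along.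

The drawings also fix the double-bond geometry. At the start, O4 and C6 stand on the same side of the C3-C8 double bond. At the end, N9 and C8 stand on the same side of the C6-C3 double bond.

How high is the saddle point that carries C5 from O4 to N9?

Each number in a solvent rests on single points at the gas-phase geometries, in electronic energy at B3LYP-D3(BJ)/def2-SVP, and is set against the gas phase; the barrier is counted from the minimum at the reactant end of the path; up to 0.5 kcal/mol counts as about the same. In the calculation, the transfer of C5 from O4 to N9 has a barrier of 7.0 kcal/mol in the gas phase. In the conductor-like model acetonitrile lowers the barrier by 1.7 kcal/mol and toluene lowers it by 0.9 kcal/mol. In SMD acetonitrile lowers the barrier by 1.8 kcal/mol and toluene lowers it by 1.1 kcal/mol. For each solvent the two continuum models, the conductor-like one and SMD, give barriers within 0.5 kcal/mol of each other. C5 keeps its methyl group and its carbonyl oxygen from start to end. Charges are IAO charges. The labelled atoms as drawn are the imine nitrogen N9, its neighbour C6, then C3, the aryl-bearing C8, the ester oxygen O4 and the acetyl carbon C5; at them N9-C5 forms, O4-C5 breaks, C6-C3 and C8-O4 rise to double bonds, and N9-C6 and C3-C8 drop to single bonds. The labelled atoms bear about as much charge, whatever its sign, at the transition state as at the reactant end of the path. In every 100 steps computed alike whose labelled atoms bear about as much charge, signs aside, at the transition state, acetonitrile in the conductor-like model lowers the barrier in 46, raises it in 18 and leaves it about the same in 36: this step belongs to the 46 with the lower barrier; in SMD acetonitrile lowers this step's barrier.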